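The groups on the reacting atoms can be read straight off the drawing: `CCOC(=O)[N-:2]/[N+:8](C)=[N:7]/C.C[CH:1]=[CH2:3]>>CCOC(=O)[N:2]1[N:8](C)[N:7](C)[CH2:3][C@@H:1]1C`. As drawn, from left to right, this step is a 1,3-dipolar cycloaddition of an azimine to an alkene.

The azimine `CCOC(=O)[N-:2]/[N+:8](C)=[N:7]/C` is an open chain of three nitrogens. N2, at one end, carries the negative charge as drawn and bears an ethoxycarbonyl group, which puts a carbonyl carbon directly on that nitrogen. N8, in the middle of the chain, carries the positive charge and a methyl group. N7, at the other end, bears a methyl group and is joined to N8 by the double bond of the chain. The link between N2 and N8 is drawn single. The alkene `[CH2:3]=[CH:1]C` is propene, and its double bond runs between C1 and C3. C1 carries a methyl group and one hydrogen. C3 is the methylene end, with two hydrogens and no carbon substituent. The two ends of the nitrogen chain differ, and so do the two ends of the alkene. The drawing pairs them in one way: N7 goes to C3, and N2 goes to C1. Two bonds form, N7-C3 and N2-C1. N7-N8 drops to a single bond, and C3-C1 drops to a single bond. The product `CCOC(=O)[N:2]1[C@@H:1](C)[CH2:3][N:7](C)[N:8]1C` has a new saturated five-membered ring of three nitrogens and two carbons, uncharged as drawn. N2 bears the ethoxycarbonyl group in that ring, and C1 is now a stereocentre bearing the methyl group, with its configuration fixed in the drawing.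

Counted from the separated molecules: electronic energies, gas phase, geometries from B3LYP-D3(BJ)/def2-SVP throughout. This step's barrier is 4.0 kcal/mol at B3LYP-D3(BJ)/def2-SVP and 9.6 kcal/mol at B3LYP-D3(BJ)/def2-TZVP: it moves by +5.6 kcal/mol. Over 154 steps of the class, computed alike, that change has a median of +6.4 kcal/mol; its middle eight tenths run from +4.5 kcal/mol to +7.8 kcal/mol: this step lies inside that span. In eight of ten or more of these steps the class's median, added to the barrier at B3LYP-D3(BJ)/def2-SVP, gave the barrier at B3LYP-D3(BJ)/def2-TZVP to within 1.9 kcal/mol: on a next step of the class computed alike allow for that much. For this step too the sum came within the allowance: 10.4 kcal/mol, 0.8 kcal/mol from its barrier at B3LYP-D3(BJ)/def2-TZVP.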